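`C[C:5]1(C)[O:1][CH:6]=[C:7]1F`

How much can one group on C7 matter to a ring opening whose breaking bond has no end on C7? The fluoro member opens as drawn: `C[C:5]1(C)[O:1][CH:6]=[C:7]1F>>C[C:5](C)=[C:7](F)[CH:6]=[O:1]`. The trifluoroacetyl member is `C[C:5]1(C)[O:1][CH:6]=[C:7]1C(=O)C(F)(F)F`, with the same ring and a trifluoroacetyl group in place of the fluoro group on C7. The ring has four atoms: O1, C5, C7 and C6. The bond that breaks is O1-C5. In the same step O1-C6 rises to a double bond, C7-C5 rises to a double bond and C6-C7 drops to a single bond. C7 carries neither end of the breaking bond, but it is bonded to C5, one of those ends. What has to be known, then? How high is each barrier, how far has O1-C5 opened at each transition state, and where does each step end?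

Energies need their terms stated: the setting, unless another is named: electronic energy, ωB97M-V/def2-TZVP//B3LYP-D3(BJ)/def2-SVP, the gas phase; a barrier is measured from the reactant at its lowest located minimum. The barrier comes up for inspection now: going from the trifluoroacetyl member to the fluoro member raises the barrier in electronic energy above the reactant at its lowest located minimum at ωB97M-V/def2-TZVP//B3LYP-D3(BJ)/def2-SVP in the gas phase by 7.2 kcal/mol, from 22.4 kcal/mol to 29.6 kcal/mol.

Two barriers leave the transition states themselves unexamined. The bond to ask about is O1-C5, the one that breaks. How long is it in each structure? O1-C5 at the transition state of the fluoro member, 2.06 Å, is shorter than that bond at the transition state of the trifluoroacetyl member, 2.14 Å. A distance is still only a distance, and a sceptic wants the bonding too. Bond orders are Wiberg bond orders in the IAO basis, at B3LYP-D3(BJ)/def2-SVP. How much of the change in O1-C5 has been made at that point? The share of its change in bond order that O1-C5 has made at the transition state of the trifluoroacetyl member, 64%, is larger than that at the transition state of the fluoro member, 52%. Which end of the step does each transition state stand nearer? The transition state of the trifluoroacetyl member is late, and the transition state of the fluoro member is central.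

Where does each step end? The reaction energy in electronic energy between the reactant and the product, each at its lowest located minimum at ωB97M-V/def2-TZVP//B3LYP-D3(BJ)/def2-SVP in the gas phase for the trifluoroacetyl member, -10.4 kcal/mol, is higher than that for the fluoro member, -27.4 kcal/mol.

Does the order of the two barriers hang on the method used for the energies? The barrier in electronic energy above the reactant at its lowest located minimum at B3LYP-D3(BJ)/def2-SVP in the gas phase for the fluoro member, 25.7 kcal/mol, is higher than that for the trifluoroacetyl member, 18.9 kcal/mol.

Does the O1-C5 distance at the transition state go along with the barrier here?

In this pair the lower barrier in electronic energy above the reactant at its lowest located minimum at ωB97M-V/def2-TZVP//B3LYP-D3(BJ)/def2-SVP in the gas phase goes with the longer O1-C5 distance at the transition state.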